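`C[BH-:7](C)/[O+:6]=[CH:1]/c1ccc(F)cc1`

Two methyl groups and one hydrogen, H7, sit on the boron atom B7, and the fourth neighbour of B7 is the oxygen atom O6; next to O6 stands the carbon atom C1, which carries a hydrogen of its own and a para-fluorophenyl ring. The reaction as drawn is `C[BH-:7](C)/[O+:6]=[CH:1]/c1ccc(F)cc1>>C[B:7](C)[O:6][CH2:1]c1ccc(F)cc1`. The step drawn here, read from left to right, is a hydride shift from boron to carbon in the Lewis adduct of a borane and a carbonyl compound.

The reactant, `C[BH-:7](C)/[O+:6]=[CH:1]/c1ccc(F)cc1`, has four bonds at boron and a formal negative charge on B7, with a formal positive charge on O6, which is double-bonded to C1 and singly bonded to B7. C1 and B7 are not bonded to each other in this structure: O6 stands between them, and the chain of B7, O6 and C1 is the reacting framework. The fluorine stands para to the ring carbon attached to C1, and that ring carbon is the one atom of the ring bonded to a reacting atom. Neither the ring nor the methyl groups on B7 has a bond among those that change.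

The B7-H7 bond breaks and the H7-C1 bond forms, so H7 changes its partner from boron to carbon. In the same step C1-O6 drops to a single bond. B7-O6 is drawn as a single bond on both sides. The product, `C[B:7](C)[O:6][CH2:1]c1ccc(F)cc1`, is neutral as drawn, with no formal charge on B7 or O6. New in it is the H7-C1 bond: C1 now bears two hydrogens, the aryl ring and O6, while B7 now has three neighbours, its two methyl groups and O6.

Barriers from the reactant at its lowest located minimum, in electronic energy, in the gas phase, on geometries optimised at B3LYP-D3(BJ)/def2-SVP. Between B3LYP-D3(BJ)/def2-SVP and ωB97M-V/def2-TZVP this step's barrier moves by -0.8 kcal/mol: from 13.0 kcal/mol to 12.2 kcal/mol. For that change the class's median is -1.8 kcal/mol over 120 steps computed alike; eight of ten lie between -2.6 kcal/mol and -0.8 kcal/mol; this step lies at the upper edge of that span. The barrier at B3LYP-D3(BJ)/def2-SVP with the class's median added came within 1.0 kcal/mol of the barrier at ωB97M-V/def2-TZVP in eight of ten or more of these steps: allow for as much on a next step of the class. For this step too the sum came within the allowance: 11.2 kcal/mol, 1.0 kcal/mol from its barrier at ωB97M-V/def2-TZVP; without the median added the miss is 0.8 kcal/mol; this step is one of the 120 steps counted.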